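The groups on the reacting atoms can be read straight off the drawing: `C/[N:9]=[CH:4]/[N-:1][N+:7]#[C:2]c1cccc(C#N)c1>>C[n:9]1[cH:4][n:1][n:7][c:2]1-c1cccc(C#N)c1`. N9 carries a methyl group and is double-bonded to C4, which holds one hydrogen. C2 carries the aryl ring, whose cyano group stands meta to that attachment. N1 bears the formal minus charge and N7 the formal plus, so the chain runs N9, C4, N1, N7, C2 with its two ends unconnected.

The step drawn here, read from left to right, is a ring closure of an N-imidoyl nitrile imine to a 4H-1,2,4-triazole.

One new bond is drawn, C2-N9, and no bond breaks. The product has a five-membered ring that bears the methyl group and the aryl ring. With that ring written in localised bonds, N1-C4 rises to a double bond, C2-N7 drops from a triple to a double bond and C4-N9 drops to a single bond.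

By bond order is meant the Wiberg bond order in the IAO basis, by charge the IAO charge, at B3LYP-D3(BJ)/def2-SVP. How far has C2-N9 come when the molecule reaches the saddle point, and where do N1-C4, C2-N7 and C4-N9 stand by then? Does charge pass between N9 and C2 on the way there?

The optimised saddle structure has a C2-N9 distance of 2.46 Å at the transition state and a C2-N9 bond order of 0.19. C2-N9 has covered 12% of the way to its product bond order. For scale, the new bond ends with a C2-N9 distance of 1.38 Å at the product end of the path. The neighbouring bonds in the saddle structure show an N1-C4 bond order of 1.18 at the transition state, a C2-N7 bond order of 2.19 and a C4-N9 bond order of 1.74.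

On the charge question, the calculation has N9 with a charge of -0.34 e at the reactant end of the path and N9 with a charge of -0.33 e at the transition state. At the aryl-bearing carbon it places C2 with a charge of 0.08 e at the reactant end of the path and C2 with a charge of 0.14 e at the transition state.

The saddle point is early, and along the path the bonds change in one stage.

How high is the climb to that point, and where does the step end? What follows is electronic energy at ωB97X-D/def2-TZVP on geometries from B3LYP-D3(BJ)/def2-SVP in the gas phase, with each barrier counted from the reactant at its lowest located minimum, wherever nothing else is named. The climb comes out as a barrier of 5.7 kcal/mol at ωB97X-D/def2-TZVP//B3LYP-D3(BJ)/def2-SVP in the gas phase, in electronic energy, above the reactant at its lowest located minimum. The step ends at a reaction energy of -60.0 kcal/mol at ωB97X-D/def2-TZVP//B3LYP-D3(BJ)/def2-SVP in the gas phase, in electronic energy, between the reactant and the product, each at its lowest located minimum.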